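Groups on the reacting atoms in `[CH:4]#[N+:9][NH-:3].C[C:1]#[C:8]C#N>>C[c:1]1[cH:4][n:9][nH:3][c:8]1C#N`: one hydrogen on C4, one hydrogen on N3, a methyl group on C1, a cyano group on C8. The step drawn here, read from left to right, is a 1,3-dipolar cycloaddition of a nitrile imine to an alkyne.

The nitrile imine `[CH:4]#[N+:9][NH-:3]` is a chain of three heavy atoms: C4, N9, N3. C4 is the terminal carbon, joined to N9 by a triple bond. N9 carries the formal positive charge and has no hydrogen. N3 carries the formal negative charge and is joined to N9 by a single bond. The two charges sit on neighbouring atoms, and the molecule as a whole is neutral.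

The alkyne `C[C:1]#[C:8]C#N` has its reacting triple bond between C1 and C8. Its two ends differ: C1 is joined to the methyl carbon, C8 to the carbon of the cyano group. The triple bond inside the cyano group stays as drawn on both sides of the arrow.

The ends of the chain pair with the ends of the alkyne: the terminal carbon C4 with the methyl-bearing C1, the nitrogen end N3 with the cyano-bearing C8. C4-C1 forms and N3-C8 forms, so two new bonds join the molecules. Nothing is marked as breaking, and no hydrogen changes its atom. With localised bonds drawn in the product, C4-N9 drops to a double bond and C1-C8 drops to a double bond.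

New in `C[c:1]1[cH:4][n:9][nH:3][c:8]1C#N` is a ring of five atoms with two neighbouring nitrogens and no formal charges: C1 bears the methyl group, C4 its hydrogen, N3 its hydrogen, C8 the cyano group, and N9 bears no hydrogen.

Barriers from the separated molecules, in electronic energy, in the gas phase, on geometries optimised at B3LYP-D3(BJ)/def2-SVP. +2.1 kcal/mol: by so much this step's barrier moves from B3LYP-D3(BJ)/def2-SVP, 5.9 kcal/mol, to B3LYP-D3(BJ)/def2-TZVP, 8.0 kcal/mol. Among the 103 steps of its class computed alike the median move is +2.5 kcal/mol; between +2.0 kcal/mol and +3.6 kcal/mol lie eight of ten: this step lies inside that span. In eight of ten or more of these steps the class's median, added to the barrier at B3LYP-D3(BJ)/def2-SVP, gave the barrier at B3LYP-D3(BJ)/def2-TZVP to within 1.1 kcal/mol: on a next step of the class computed alike allow for that much. This step's own sum, 8.4 kcal/mol, misses its barrier at B3LYP-D3(BJ)/def2-TZVP by 0.4 kcal/mol: within the allowance.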